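`C[C@@H:7]1[CH:5]=[C:4](c2ccccc2)[CH2:3][O:1][C:2]1=O`

On the ring of the reactant, a methyl group stands on C7, a phenyl group on C4 and a carbonyl oxygen on C2, as the reaction drawn here has them: `C[C@@H:7]1[CH:5]=[C:4](c2ccccc2)[CH2:3][O:1][C:2]1=O>>C/[CH:7]=[CH:5]/[C:4](c1ccccc1)=[CH2:3].O=[C:2]=[O:1]`. As drawn, from left to right, this step is a retro-hetero-Diels-Alder loss of carbon dioxide from a 3,6-dihydro-2-pyranone to a diene.

What is the reactant? It is one six-membered ring with a single oxygen atom among its members. O1 is bonded to the carbonyl carbon C2 and to the methylene carbon C3. C3 is joined to C4, the carbon that bears the phenyl group. C4 has a double bond to C5, which bears one hydrogen. C5 is joined to C7, which bears the methyl group and one hydrogen and closes the ring to C2. C7 is the stereocentre of the reactant.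

Which bonds are lost? Two ring bonds break: C7-C2 and C3-O1. Between them they cut the ring into two pieces, one with the four carbons C3, C4, C5 and C7, the other with C2 and its two oxygen atoms. No bond forms between atoms that were unbonded in the reactant.

What is new in the products? In the diene, C7-C5 rises to a double bond, and C7 now bears the methyl group and one hydrogen, with no stereocentre left. C4-C3 rises to a double bond, which makes C3 a methylene end with two hydrogens. C5-C4 drops to a single bond, between C5 with its hydrogen and C4 with its phenyl group. In carbon dioxide, O1-C2 rises to a double bond, and C2 bears two doubly bonded oxygen atoms.

B3LYP-D3(BJ)/def2-SVP, gas phase, for energies, geometries and harmonic frequencies alike; in this class one molecule passes through the saddle point, and both barriers count from the reactant at its lowest located minimum. Zero-point energy is what a molecule's vibrations keep at absolute zero; a barrier takes in its change from starting point to saddle point. 39.8 kcal/mol in electronic energy, 37.0 kcal/mol with zero-point energy: a correction of -2.8 kcal/mol. Over 491 counted reactions of the class: a median of -2.5 kcal/mol, -2.8 kcal/mol to -2.1 kcal/mol for four in five. Among these reactions a correction of -2.5 kcal/mol brought the electronic barrier to the one with zero-point energy, within a margin of 0.4 kcal/mol, in at least four cases in five. For this reaction the median correction gives 37.3 kcal/mol, the computed barrier 37.0 kcal/mol: a gap of 0.3 kcal/mol, inside the margin.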